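I begin with the two molecules as drawn: `c1ccc([C:5]#[N+:9][CH2-:4])cc1` and `Fc1c(F)c(F)c([C:3]#[CH:7])c(F)c1F`. In the nitrogen-bearing molecule, C5 carries a phenyl ring and is triple-bonded to N9. N9 carries the formal positive charge. Its other neighbour is the methylene end, C4, which carries the formal negative charge and two hydrogens. In the other molecule, C3 and C7 share a triple bond. C3 carries a ring with five fluorines. C7 carries one hydrogen. I sort the reacting atoms now and keep that sorting. C5 and C3 are the substituted carbons. C4 and C7 are the unsubstituted ones.

Each end of the three-atom chain has to find a partner. There are two pairings, and I write them down in turn.

The first fork is `c1ccc([C:5]#[N+:9][CH2-:4])cc1.Fc1c(F)c(F)c([C:3]#[CH:7])c(F)c1F>>Fc1c(F)c(F)c([C:3]2=[CH:7][CH2:4][N:9]=[C:5]2c2ccccc2)c(F)c1F`. Here C5-C3 forms and C4-C7 forms. This is the substituted carbon at substituted carbon path. It gives `Fc1c(F)c(F)c(C2=CCN=C2c2ccccc2)c(F)c1F`. In that product the carbons bearing the two aryl rings are neighbours.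

The second fork is `c1ccc([C:5]#[N+:9][CH2-:4])cc1.Fc1c(F)c(F)c([C:3]#[CH:7])c(F)c1F>>Fc1c(F)c(F)c([C:3]2=[CH:7][C:5](c3ccccc3)=[N:9][CH2:4]2)c(F)c1F`. Here C5-C7 forms and C4-C3 forms. This is the substituted carbon at unsubstituted carbon path. It gives `Fc1c(F)c(F)c([C:3]2=[CH:7][C:5](c3ccccc3)=[N:9][CH2:4]2)c(F)c1F`. In that product C7 stands between the carbons bearing the two aryl rings.

Either way the product holds a five-membered ring. Each path forms two bonds. I now have the fork, and these questions are open. How far has each new bond come at each saddle point? How high is each barrier? Which pairing has the lower one? Do the two new bonds of a pair move evenly?

I need a measure of how far a bond has come. Here the bond orders are of Wiberg's kind, in the IAO basis, at B3LYP-D3(BJ)/def2-SVP.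

I take the substituted carbon at substituted carbon path to its saddle point. In the calculation, C5-C3 has covered 11% of the way to its product bond order at the transition state of the substituted carbon at substituted carbon path. For the partner bond, C4-C7 has covered 25% of the way to its product bond order.

I turn to the substituted carbon at unsubstituted carbon path and ask the same thing. The computed structure has this: C5-C7 has covered 22% of the way to its product bond order at the transition state of the substituted carbon at unsubstituted carbon path. For the partner bond, C4-C3 has covered 13% of the way to its product bond order.

Both forks start from the same two molecules, and I can now put heights on them. Unless something else is named, an energy here is an electronic energy at ωB97M-V/def2-TZVP on geometries from B3LYP-D3(BJ)/def2-SVP in the gas phase, and a barrier is counted from the separated molecules. I set the two barriers side by side. Going from the substituted carbon at substituted carbon path to the substituted carbon at unsubstituted carbon path raises the barrier in electronic energy above the separated molecules at ωB97M-V/def2-TZVP//B3LYP-D3(BJ)/def2-SVP in the gas phase by 1.7 kcal/mol, from 4.1 kcal/mol to 5.8 kcal/mol.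

I commit to the verdict on those two numbers. The substituted carbon at substituted carbon path is favoured over the substituted carbon at unsubstituted carbon path, of the paths computed.

What sets the two saddle points apart? I go one question at a time. Where do they stand along their paths? The transition state is early in both paths.

How much bond change has each pair made? The mean share of their change in bond order that the two forming bonds have made at the transition state of the substituted carbon at substituted carbon path, 18%, and that at the transition state of the substituted carbon at unsubstituted carbon path, 18%, are about the same.

How evenly do the two new bonds of each pair move? The synchronicity at the transition state of the substituted carbon at substituted carbon path, 0.59, is smaller than that at the transition state of the substituted carbon at unsubstituted carbon path, 0.75.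

Now the two products, each measured against the starting molecules. The reaction energy in electronic energy between the separate, relaxed molecules of the two sides at ωB97M-V/def2-TZVP//B3LYP-D3(BJ)/def2-SVP in the gas phase on the substituted carbon at unsubstituted carbon path, -98.5 kcal/mol, is lower than that on the substituted carbon at substituted carbon path, -97.2 kcal/mol.

One comparison remains, the two barriers on the energies of the geometry calculation itself. The barrier in electronic energy above the separated molecules at B3LYP-D3(BJ)/def2-SVP in the gas phase on the substituted carbon at substituted carbon path, -2.1 kcal/mol, is lower than that on the substituted carbon at unsubstituted carbon path, 1.4 kcal/mol.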